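`CC(C)[C@:7](C1CC1)([C:5](=[O:4])[O-:9])[N+:8](=[O:6])[O-:10]`

Four groups sit on C7 in the reaction as drawn, `CC(C)[C@:7](C1CC1)([C:5](=[O:4])[O-:9])[N+:8](=[O:6])[O-:10]>>CC(C)/[C:7](C1CC1)=[N+:8](\[O-:6])[O-:10].[C:5](=[O:4])=[O:9]`: an isopropyl group, a cyclopropyl ring, a carboxylate and a nitro group. The carboxylate carbon is C5, with O4 and O9 on it, and the nitro nitrogen is N8, with O6 and O10 on it. C7 bears no hydrogen.

As drawn, from left to right, this step is a loss of carbon dioxide from a nitroacetate anion.

What does the drawing itself commit us to? C5-C7 breaks, and C5 leaves with O4 and O9 as carbon dioxide. O9-C5 rises to a double bond. C7-N8 rises to a double bond as well, and N8-O6 drops to a single bond. That much is bookkeeping, and it carries no cost.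

What could be said with no calculation at hand? The forecaster reasoned that the electron pair of C5-C7 would stay on C7 and pass into the nitro group. It thought the nitro group would be the decisive sink for that pair, so the barrier should stand below that of an unactivated carboxylate. The forecaster expected the step to be downhill in electronic energy, since the charge would spread over the nitrogen-oxygen system and carbon dioxide would be a very stable product.

Those are arguments, and a height has to be defined before it can be tested. The level is ωB97M-V/def2-TZVP//B3LYP-D3(BJ)/ma-def2-SVP (with p functions on hydrogen) in a conductor-like polarizable continuum model of water, the energies are given in electronic energy and a barrier is counted from the reactant at its lowest located minimum, unless something else is named; the geometries were optimised in that medium too.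

On that footing the calculation arrives at a barrier that comes to 21.8 kcal/mol in electronic energy above the reactant at its lowest located minimum at ωB97M-V/def2-TZVP//B3LYP-D3(BJ)/ma-def2-SVP (with p functions on hydrogen) in a conductor-like polarizable continuum model of water. The blind forecast of 19.0 kcal/mol for the barrier in electronic energy above the reactant at its lowest located minimum at ωB97M-V/def2-TZVP//B3LYP-D3(BJ)/ma-def2-SVP (with p functions on hydrogen) in a conductor-like polarizable continuum model of water was 2.8 kcal/mol too low.

Is one number enough? A bare electronic energy leaves out the motion of the nuclei. Zero-point energy is the first term to ask about, and it brings a barrier that comes to 20.2 kcal/mol in electronic energy with zero-point energy above the reactant at its lowest located minimum at ωB97M-V/def2-TZVP//B3LYP-D3(BJ)/ma-def2-SVP (with p functions on hydrogen) in a conductor-like polarizable continuum model of water. Enthalpy comes next, with a barrier that comes to 20.4 kcal/mol in enthalpy above the reactant at its lowest located minimum at ωB97M-V/def2-TZVP//B3LYP-D3(BJ)/ma-def2-SVP (with p functions on hydrogen) in a conductor-like polarizable continuum model of water. For free energy, the harmonic treatment yields a barrier that comes to 19.8 kcal/mol in free energy (harmonic, 1 atm) above the reactant at its lowest located minimum at ωB97M-V/def2-TZVP//B3LYP-D3(BJ)/ma-def2-SVP (with p functions on hydrogen) in a conductor-like polarizable continuum model of water.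

How far does that depend on the low modes? Treated after Grimme, they leave a barrier that comes to 19.8 kcal/mol in free energy (low modes after Grimme, 1 atm) above the reactant at its lowest located minimum at ωB97M-V/def2-TZVP//B3LYP-D3(BJ)/ma-def2-SVP (with p functions on hydrogen) in a conductor-like polarizable continuum model of water.

One convention remains to be checked. The standard state of a dissolved species fixes the concentration or pressure to which its free energy refers. Changing it brings a barrier that comes to 19.8 kcal/mol in free energy (harmonic, 1 M) above the reactant at its lowest located minimum at ωB97M-V/def2-TZVP//B3LYP-D3(BJ)/ma-def2-SVP (with p functions on hydrogen) in a conductor-like polarizable continuum model of water. The partner value, with low modes after Grimme, is a barrier that comes to 19.8 kcal/mol in free energy (low modes after Grimme, 1 M) above the reactant at its lowest located minimum at ωB97M-V/def2-TZVP//B3LYP-D3(BJ)/ma-def2-SVP (with p functions on hydrogen) in a conductor-like polarizable continuum model of water.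

From where has all this been counted? So far the zero has been the reactant at its lowest located minimum. The path, though, starts from a minimum at its own reactant end, and a sceptic should ask about that zero too. From there the calculation has a barrier that comes to 17.4 kcal/mol in electronic energy above the minimum at the reactant end of the path at ωB97M-V/def2-TZVP//B3LYP-D3(BJ)/ma-def2-SVP (with p functions on hydrogen) in a conductor-like polarizable continuum model of water.

Where does the step lead?

The path has a reaction energy of 6.3 kcal/mol in electronic energy between the minima at the two ends of the path at ωB97M-V/def2-TZVP//B3LYP-D3(BJ)/ma-def2-SVP (with p functions on hydrogen) in a conductor-like polarizable continuum model of water. It also has a reaction energy of 4.1 kcal/mol in electronic energy between the minima at the two ends of the path at B3LYP-D3(BJ)/ma-def2-SVP (with p functions on hydrogen) in a conductor-like polarizable continuum model of water. The products show a reaction energy of 15.1 kcal/mol in electronic energy between the separate, relaxed molecules of the two sides at ωB97M-V/def2-TZVP//B3LYP-D3(BJ)/ma-def2-SVP (with p functions on hydrogen) in a conductor-like polarizable continuum model of water. The blind forecast of -6.0 kcal/mol for the reaction energy in electronic energy between the separate, relaxed molecules of the two sides at ωB97M-V/def2-TZVP//B3LYP-D3(BJ)/ma-def2-SVP (with p functions on hydrogen) in a conductor-like polarizable continuum model of water was 21.1 kcal/mol too low.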